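`CC[C@:7]12[C@H](CC#N)C(C)(C)[C@H:5]([N:4]=[N:3]1)[N:9]=[N:2]2`

Drawing first. C7 carries an ethyl group and C5 a hydrogen. Next to C7 sits a ring carbon with a cyanomethyl group, next to C5 a ring carbon with two methyl groups, and those two carbons are bonded to each other. Two nitrogen bridges span C7 and C5: N3 with N4, and N2 with N9, each pair drawn with a double bond.

The reaction as drawn: `CC[C@:7]12[C@H](CC#N)C(C)(C)[C@H:5]([N:4]=[N:3]1)[N:9]=[N:2]2>>CC[C:7]1=[N:3][N:4]=[CH:5]C(C)(C)[C@H]1CC#N.[N:9]#[N:2]`

The step drawn here, read from left to right, is a retro-Diels-Alder loss of dinitrogen from the bridged adduct of an azine and an alkene or allene.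

C7-N2 and N9-C5 break, and N2 and N9 leave as dinitrogen. C7-N3 rises to a double bond, C5-N4 rises to a double bond, and N4-N3 drops to a single bond. The product ring has six atoms.

The forecaster reasoned that two weak carbon-nitrogen single bonds would be traded for the triple bond of dinitrogen and two conjugated carbon-nitrogen double bonds. It judged the driving force enormous. The barrier should be low for the same reason. The forecaster pictured six electrons moving in a symmetry-allowed cyclic array. It thought the ethyl group and the hydrogen would let both bridgeheads become planar imine carbons at no cost.

Now the climb itself. The level is ωB97M-V/def2-TZVP//B3LYP-D3(BJ)/def2-SVP in the gas phase, the energies are given in electronic energy and a barrier is counted from the reactant at its lowest located minimum, unless something else is named. The calculation gives a barrier of 12.7 kcal/mol at ωB97M-V/def2-TZVP//B3LYP-D3(BJ)/def2-SVP in the gas phase, in electronic energy, above the reactant at its lowest located minimum. The blind forecast of 11.0 kcal/mol for the barrier in electronic energy above the reactant at its lowest located minimum at ωB97M-V/def2-TZVP//B3LYP-D3(BJ)/def2-SVP in the gas phase came out 1.7 kcal/mol too low, which counts as a hit.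

That is the bare electronic figure, and the other kinds of energy come next. Zero-point energy brings a barrier of 10.9 kcal/mol at ωB97M-V/def2-TZVP//B3LYP-D3(BJ)/def2-SVP in the gas phase, in electronic energy with zero-point energy, above the reactant at its lowest located minimum. Enthalpy gives a barrier of 11.2 kcal/mol at ωB97M-V/def2-TZVP//B3LYP-D3(BJ)/def2-SVP in the gas phase, in enthalpy, above the reactant at its lowest located minimum. The harmonic treatment of free energy gives a barrier of 10.7 kcal/mol at ωB97M-V/def2-TZVP//B3LYP-D3(BJ)/def2-SVP in the gas phase, in free energy (harmonic, 1 atm), above the reactant at its lowest located minimum. With low modes after Grimme the same saddle point has a barrier of 10.7 kcal/mol at ωB97M-V/def2-TZVP//B3LYP-D3(BJ)/def2-SVP in the gas phase, in free energy (low modes after Grimme, 1 atm), above the reactant at its lowest located minimum.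

The standard state names the reference that a free energy is tied to: a fixed pressure for a gas, or a fixed molar concentration for a dissolved species. The molar standard state gives a barrier of 10.7 kcal/mol at ωB97M-V/def2-TZVP//B3LYP-D3(BJ)/def2-SVP in the gas phase, in free energy (harmonic, 1 M), above the reactant at its lowest located minimum. Grimme's low modes on that same state give a barrier of 10.7 kcal/mol at ωB97M-V/def2-TZVP//B3LYP-D3(BJ)/def2-SVP in the gas phase, in free energy (low modes after Grimme, 1 M), above the reactant at its lowest located minimum.

Now where the step leads. The step ends with a -36.6 kcal/mol reaction energy at ωB97M-V/def2-TZVP//B3LYP-D3(BJ)/def2-SVP in the gas phase, in electronic energy, between the minima at the two ends of the path. Full separation gives a -36.5 kcal/mol reaction energy at ωB97M-V/def2-TZVP//B3LYP-D3(BJ)/def2-SVP in the gas phase, in electronic energy, between the separate, relaxed molecules of the two sides. A second functional gives a -34.0 kcal/mol reaction energy at B3LYP-D3(BJ)/def2-SVP in the gas phase, in electronic energy, between the minima at the two ends of the path. The blind forecast of -52.0 kcal/mol for the reaction energy in electronic energy between the separate, relaxed molecules of the two sides at ωB97M-V/def2-TZVP//B3LYP-D3(BJ)/def2-SVP in the gas phase came out 15.5 kcal/mol too low.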